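Look first at the groups on the reacting atoms in `CC[S:7][O:5][CH2:9][C:3]#[C:2]c1ccc(C#N)cc1>>CC[S@:7](=[O:5])[C:2](c1ccc(C#N)cc1)=[C:3]=[CH2:9]`. S7 carries an ethyl group and is bonded to O5. O5 sits on the methylene carbon C9, and C9 is joined to the alkyne carbon C3. The far alkyne carbon, C2, bears an aryl ring with a cyano group in the para position. What has to change? C2-S7 forms and C9-O5 breaks. C3-C9 rises to a double bond, O5-S7 rises to a double bond, and the triple bond C2-C3 drops to a double bond. At the transition state the reacting atoms form a ring of five atoms.

The step drawn here, read from left to right, is a [2,3]-sigmatropic rearrangement of a propargylic sulfenate to an allenyl sulfoxide.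

How high should the barrier be, and where should the step end? The forecaster reasoned that a weak sulfur-oxygen bond and a carbon-oxygen bond would give way to a strong sulfinyl bond and a carbon-sulfur bond. It expected the new allene to carry a cost, and it judged the change in the aryl group's conjugation to be a wash. The forecaster concluded that the step should run clearly downhill. The forecaster reasoned that the aryl group on C2 would stabilise negative character there as sulfur attacks, and that this would ease the barrier.

Now you need a convention for the numbers. Unless something else is named, an energy here is an electronic energy at ωB97M-V/def2-TZVP on geometries from B3LYP-D3(BJ)/def2-SVP in the gas phase and a barrier is counted from the reactant at its lowest located minimum. On that footing the calculation gives a 19.1 kcal/mol barrier above the reactant at its lowest located minimum, in electronic energy at ωB97M-V/def2-TZVP//B3LYP-D3(BJ)/def2-SVP in the gas phase. On the height of the climb, the blind forecast of 17.0 kcal/mol for the barrier in electronic energy above the reactant at its lowest located minimum at ωB97M-V/def2-TZVP//B3LYP-D3(BJ)/def2-SVP in the gas phase was 2.1 kcal/mol too low.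

What happens when you leave the bare electronic energy? With zero-point energy included, the saddle point stands at a 17.8 kcal/mol barrier above the reactant at its lowest located minimum, in electronic energy with zero-point energy at ωB97M-V/def2-TZVP//B3LYP-D3(BJ)/def2-SVP in the gas phase. On the geometry's own level, going from electronic energy to electronic energy with zero-point energy at B3LYP-D3(BJ)/def2-SVP in the gas phase lowers the barrier, counted from the reactant at its lowest located minimum, by 1.3 kcal/mol.

Next comes the heat it takes, at constant pressure, to carry the molecule from the reactant up to the saddle point, with vibrations and thermal motion counted in. Here you get a 17.3 kcal/mol barrier above the reactant at its lowest located minimum, in enthalpy at ωB97M-V/def2-TZVP//B3LYP-D3(BJ)/def2-SVP in the gas phase. Going from electronic energy to enthalpy at B3LYP-D3(BJ)/def2-SVP in the gas phase lowers the barrier, counted from the reactant at its lowest located minimum, by 1.8 kcal/mol.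

And free energy? The calculation has a 19.8 kcal/mol barrier above the reactant at its lowest located minimum, in free energy (harmonic, 1 atm) at ωB97M-V/def2-TZVP//B3LYP-D3(BJ)/def2-SVP in the gas phase. Going from electronic energy to free energy (harmonic, 1 atm) at B3LYP-D3(BJ)/def2-SVP in the gas phase moves the barrier, counted from the reactant at its lowest located minimum, by 0.7 kcal/mol: the two values count as about the same. Treating the low modes differently brings an 18.8 kcal/mol barrier above the reactant at its lowest located minimum, in free energy (low modes after Grimme, 1 atm) at ωB97M-V/def2-TZVP//B3LYP-D3(BJ)/def2-SVP in the gas phase. Going from electronic energy to free energy (low modes after Grimme, 1 atm) at B3LYP-D3(BJ)/def2-SVP in the gas phase moves the barrier, counted from the reactant at its lowest located minimum, by 0.3 kcal/mol: the two values count as about the same. Then you change the standard state, which brings a 19.8 kcal/mol barrier above the reactant at its lowest located minimum, in free energy (harmonic, 1 M) at ωB97M-V/def2-TZVP//B3LYP-D3(BJ)/def2-SVP in the gas phase. Its counterpart is an 18.8 kcal/mol barrier above the reactant at its lowest located minimum, in free energy (low modes after Grimme, 1 M) at ωB97M-V/def2-TZVP//B3LYP-D3(BJ)/def2-SVP in the gas phase.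

Now leave the structures alone and change the method. Keeping the structures of the saddle point and of the minima on both sides as B3LYP-D3(BJ)/def2-SVP gave them, the barrier in electronic energy above the reactant at its lowest located minimum in the gas phase is 19.9 kcal/mol at B3LYP-D3(BJ)/def2-SVP, 22.2 kcal/mol at B3LYP/6-31G(d), 21.5 kcal/mol at M06-2X/def2-TZVP, 19.6 kcal/mol at ωB97X-D/def2-TZVP and 19.1 kcal/mol at ωB97M-V/def2-TZVP. Take the shifts one at a time. First, set against B3LYP-D3(BJ)/def2-SVP, B3LYP/6-31G(d)//B3LYP-D3(BJ)/def2-SVP raises the barrier, counted from the reactant at its lowest located minimum, by 2.3 kcal/mol; both barriers are in electronic energy in the gas phase. Next, set against B3LYP-D3(BJ)/def2-SVP, M06-2X/def2-TZVP//B3LYP-D3(BJ)/def2-SVP raises the barrier, counted from the reactant at its lowest located minimum, by 1.6 kcal/mol; both barriers are in electronic energy in the gas phase. Finally, set against B3LYP-D3(BJ)/def2-SVP, ωB97X-D/def2-TZVP//B3LYP-D3(BJ)/def2-SVP moves the barrier, counted from the reactant at its lowest located minimum, by 0.3 kcal/mol: the two values count as about the same; both barriers are in electronic energy in the gas phase.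

Where does the step lead? The step has a reaction energy that comes to -3.4 kcal/mol between the minima at the two ends of the path, in electronic energy at ωB97M-V/def2-TZVP//B3LYP-D3(BJ)/def2-SVP in the gas phase. It also shows a reaction energy that comes to -3.4 kcal/mol between the reactant and the product, each at its lowest located minimum, in electronic energy at ωB97M-V/def2-TZVP//B3LYP-D3(BJ)/def2-SVP in the gas phase. The calculation also holds a reaction energy that comes to 5.2 kcal/mol between the minima at the two ends of the path, in electronic energy at B3LYP-D3(BJ)/def2-SVP in the gas phase. The blind forecast of -22.0 kcal/mol for the reaction energy in electronic energy between the reactant and the product, each at its lowest located minimum at ωB97M-V/def2-TZVP//B3LYP-D3(BJ)/def2-SVP in the gas phase was 18.6 kcal/mol too low.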